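Question: `O=[C:4]=[CH:1]Cl.C1C[CH:9]=[CH:6]O1>>O=[C:4]1[C@H:1](Cl)[C@H:9]2CCO[C@@H:6]12` Of the two new bonds that close the four-membered ring, has the one from the ketene's carbonyl carbon to the ring carbon next to oxygen, or the one from the chlorine-bearing carbon to the other alkene carbon, come furthest at the transition state?

Answer: The two molecules as drawn are chloroketene, `O=[C:4]=[CH:1]Cl`, and a five-membered cyclic enol ether, `C1C[CH:9]=[CH:6]O1`. The product `O=[C:4]1[C@H:1](Cl)[C@H:9]2CCO[C@@H:6]12` is a cyclobutanone fused to the oxygen ring. C1-C9 forms and C4-C6 forms. For the two molecules, the reactant end of the path is one complex in which the two partners lie side by side.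

Reactant end of the path, transition state, product end: in that order, the Wiberg orders (IAO basis, at B3LYP-D3(BJ)/def2-SVP) of the bonds that change: C1-C9 0.00, 0.27, 0.98; C4-C6 0.00, 0.60, 0.90; C1-C4 1.69, 1.34, 0.92; C6-C9 1.82, 1.22, 0.95.

C4 is the carbonyl carbon of the ketene and C6 is the alkene carbon attached to the ring oxygen; C1 bears the chlorine and C9 is the alkene carbon attached to a methylene group. In the calculation, among the bonds that form or break the one furthest along at the transition state is C4-C6, which forms, at 66% of its change in bond order; the one least far along is C1-C9, which forms, at 28%.

In the mode that belongs to the single imaginary frequency of 304i cm-1 at the transition state, C4-C6 has the largest share of the stretching of the two forming bonds: 85%.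

Again reactant end, transition state, product end of the path: the labelled atoms' IAO charges, at B3LYP-D3(BJ)/def2-SVP, in e: C1 -0.38, -0.27, -0.16; C4 0.42, 0.31, 0.36; C6 0.05, 0.05, 0.03; C9 -0.23, -0.07, -0.14.

C4 sits between the carbonyl oxygen and the chlorine-bearing carbon, and among the labelled atoms C4 has become more negative by 0.11 e on the way to the transition state, more than any other. C9 is joined in the ring to the oxygen-bearing alkene carbon on one side and to a methylene group on the other, and the largest shift toward positive charge among the labelled atoms on the way to the transition state is C9's: 0.16 e.

Added up over the changing bonds that end at one atom, the Wiberg orders at the reactant end of the path, at the transition state and at the product end come to: C4 (C4-C6 and C1-C4): 1.69, 1.94, 1.82, highest at the transition state; C9 (C1-C9 and C6-C9): 1.82, 1.49, 1.93, lowest at the transition state.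

For the ring closure through C4-C6 and C1-C9 the calculation gives a barrier in electronic energy above the separated molecules at ωB97M-V/def2-TZVP//B3LYP-D3(BJ)/def2-SVP in the gas phase that comes to 22.1 kcal/mol.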